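Question: which bonds have to be made and changed in `FC(F)(F)[C:2]#[N+:3][N-:1]c1ccccc1.[CH2:8]=[O:7]>>FC(F)(F)[C:2]1=[N:3][N:1](c2ccccc2)[CH2:8][O:7]1`, and how far does its barrier depend on the calculation behind it? The step drawn here, read from left to right, is a 1,3-dipolar cycloaddition of a nitrile imine to a carbonyl group.

Two bonds have to be made, C2-O7 and N1-C8, and no pair of atoms comes apart. What gives way is bond order: C2-N3 drops from a triple to a double bond, and O7-C8 drops to a single bond. N3-N1 is drawn as a single bond on both sides.

The nitrile imine is a chain of three atoms, C2, N3 and N1, with a formal positive charge on N3 and a formal negative charge on N1. C2 carries the trifluoromethyl group and is triply bonded to N3. N3 carries no substituent, and N1 carries the phenyl group. The partner is formaldehyde, whose carbon C8 carries two hydrogens and is doubly bonded to O7. The trifluoromethyl group, the phenyl group and the two hydrogens hold no bond that changes.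

Each end of the chain takes one end of the carbon-oxygen double bond: C2 pairs with O7, and N1 pairs with C8. The opposite pairing, C2 with C8 and N1 with O7, is not the one drawn. At the saddle point the reacting atoms form a ring of five atoms.

The product holds a new ring of five atoms, closed by C2-O7 and N1-C8. In it C2 bears the trifluoromethyl group, O7 and a double bond to N3; N1 bears the phenyl group, N3 and C8; C8 keeps its two hydrogens and links N1 to O7; and the formal charges are gone.

Geometries from B3LYP-D3(BJ)/def2-SVP; on them electronic energies in the gas phase, barriers from the separated molecules. 2.7 kcal/mol at B3LYP-D3(BJ)/def2-SVP, 5.9 kcal/mol at ωB97M-V/def2-TZVP: this step's barrier moves by +3.2 kcal/mol between the two. For that change the class's median is +2.4 kcal/mol over 39 steps computed alike; eight of ten lie between +1.5 kcal/mol and +4.5 kcal/mol; this step lies inside that span. For a next step of this class computed alike: add the class's median to the barrier at B3LYP-D3(BJ)/def2-SVP and allow for 2.1 kcal/mol: in eight of ten or more of these steps the sum lay that near the barrier at ωB97M-V/def2-TZVP. For this step too the sum came within the allowance: 5.1 kcal/mol, 0.8 kcal/mol from its barrier at ωB97M-V/def2-TZVP; with nothing added the two barriers lie 3.2 kcal/mol apart; this step is one of the 39 steps counted.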